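Bonds to make and break in `CO[C@H]1[C@H](C=O)[C@H:4]2[C:3](=O)[O:6][C@@H:5]1[CH:1]=[CH:8]2>>O=[C:3]=[O:6].CO[C@H]1[C@H](C=O)[CH:4]=[CH:8][CH:1]=[CH:5]1`: C4-C3 and C5-O6 break, O6-C3 rises to a double bond and C3 leaves with its two oxygens as carbon dioxide, C4-C8 and C1-C5 each rise to a double bond, and C8-C1 drops to a single bond. Note to self on the reactant: it is a cyclic ester that also carries an aldehyde and one carbon-carbon double bond, and its skeleton holds a six-membered all-carbon ring. Going round that ring: C4, C8, C1, C5, a carbon bearing a methoxy group, a carbon bearing a formyl group, back to C4. C1 and C8 share the double bond and have one hydrogen each. The ester link spans the ring from C4 to C5: C4 holds the carbonyl carbon C3, C5 holds the ester oxygen O6, and each of the two also has one hydrogen. What is new in the ring product is a conjugated diene running from C4 through C8 and C1 to C5, with C4 and C5 each now bearing one hydrogen and two ring neighbours. This reaction's class has a card (a summary in numbers, counted over reactions of one class), which rests on 34 reactions of our own computing; each is, as drawn, a retro-Diels-Alder loss of carbon dioxide from the bicyclic adduct of a 2-pyrone and an alkene; they all start from the adduct of 2-pyrone and an (E)-1,2-disubstituted alkene. Measured from the minimum at the reactant end of the path, every barrier here is an electronic energy at ωB97M-V/def2-TZVP//B3LYP-D3(BJ)/def2-SVP in the gas phase. The card's barriers have a median of 39.5 kcal/mol; eight of ten lie between 38.1 kcal/mol and 40.4 kcal/mol. Tried on its own members, each left out in turn, the median of the others misses the calculated barrier by 0.8 kcal/mol on the mean; 94% of these estimates lie within two kcal/mol. Estimated from the other members alone, this reaction's barrier is 39.4 kcal/mol. For this reaction the calculation gives a barrier of 40.0 kcal/mol. The range of eight in ten of the card's barriers has this one inside it. The estimate came out 0.6 kcal/mol too low, a miss smaller than the card's mean error of 0.8 kcal/mol. At the saddle point, C4-C3 spans 1.77 Å to 1.81 Å over the card's middle eight tenths, is estimated at 1.78 Å and calculated at 1.83 Å; C5-O6 spans 2.15 Å to 2.21 Å over the card's middle eight tenths, is estimated at 2.18 Å and calculated at 2.17 Å.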